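Which groups sit on or next to the reacting atoms can be read from the reaction as drawn: `COc1ccccc1[C@:5]1(C)[CH2:1][C:4](=O)[O:3]1>>COc1ccccc1[C:5](C)=[CH2:1].O=[C:4]=[O:3]`. The step drawn here, read from left to right, is a loss of carbon dioxide from a beta-lactone ([2+2] cycloreversion to an alkene).

The reactant `COc1ccccc1[C@:5]1(C)[CH2:1][C:4](=O)[O:3]1` holds a four-membered ring made up of C5, C1, C4 and O3. C5 bears no hydrogen: beside its ring bonds to C1 and O3 it carries a methyl group and a benzene ring, and that benzene ring has a methoxy group on the carbon next to the one joined to C5. C5 is also the one stereocentre drawn in the reactant. C1 is a methylene group between C5 and C4, with no substituent beyond its two hydrogens. C4 is a carbonyl carbon, with a double bond to an oxygen outside the ring and single bonds to C1 and O3. O3 is the ring oxygen and links C4 to C5.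

One molecule goes in and two come out. Two bonds of the ring break, C1-C4 and C5-O3, and these two share no atom. The remaining two ring bonds stay: C1-C5 rises to a double bond, and O3-C4 rises to a double bond. No bond of the methyl group, the benzene ring or the methoxy group changes as drawn. In the alkene `[CH2:1]=[C:5](C)c1ccccc1OC`, C5 now bears its methyl group and its aryl ring on a double bond to a terminal methylene, C1, and it is a stereocentre no longer. The second product, `O=[C:4]=[O:3]`, is carbon dioxide, in which C4 holds O3 and the carbonyl oxygen by double bonds.

On geometries from B3LYP-D3(BJ)/def2-SVP throughout: electronic energies in the gas phase, with barriers from the reactant at its lowest located minimum. This step's barrier reads 37.3 kcal/mol at M06-2X/def2-TZVP and 37.2 kcal/mol at ωB97M-V/def2-TZVP, a move by -0.1 kcal/mol. In its class, 166 steps computed alike, the same change comes to -0.6 kcal/mol in the median and to between -1.2 kcal/mol and 0.0 kcal/mol in eight of ten: this step lies inside that span. Add the class's median to a barrier at M06-2X/def2-TZVP: in eight of ten or more of these steps the sum lay within 0.6 kcal/mol of the barrier at ωB97M-V/def2-TZVP; on a next step of the class allow for as much. On this step itself 37.3 kcal/mol with the median added gives 36.7 kcal/mol, 0.5 kcal/mol from the 37.2 kcal/mol at ωB97M-V/def2-TZVP: within that allowance.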